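Across `O=[C:2]=[C:7](Cl)Cl.CC(C)CC(C)(C)[C:6]#[CH:8]>>CC(C)CC(C)(C)[C:6]1=[CH:8][C:7](Cl)(Cl)[C:2]1=O`, two bonds have to be made, C7-C8 and C2-C6, and none of the bonds between the reacting atoms is broken outright. As drawn, from left to right, this step is a [2+2] cycloaddition of a ketene with an alkyne to a cyclobutenone. The left side holds two molecules. The ketene is a chain of three heavy atoms, oxygen, C2 and C7, joined by two double bonds, and C7 carries two chlorine atoms. The alkyne is terminal: C8 carries a hydrogen atom, and C6 carries a saturated carbon that bears two methyl groups and an isobutyl group. The right side holds one molecule, a four-membered ring with a ketone carbonyl. C7-C8 joins the dichlorinated carbon of the ketene to the hydrogen-bearing end of the alkyne, and C2-C6 joins the carbonyl carbon to the alkyne carbon that carries the alkyl group. C7-C2 drops to a single bond. C6-C8, a triple bond on the left, is a double bond on the right. C7 has four single bonds in the product, to its two chlorine atoms, C2 and C8. Reaction energies are differences between the separate, relaxed molecules of the two sides; all energies are electronic energies in the gas phase; both levels are run on one set of geometries, from B3LYP-D3(BJ)/def2-SVP. For this step the calculation gives a reaction energy of -52.3 kcal/mol at B3LYP/def2-SVP and of -60.2 kcal/mol at B3LYP-D3(BJ)/def2-SVP, a shift of -7.9 kcal/mol. Among the 108 steps counted for this class, shifts run from -8.9 kcal/mol to -4.2 kcal/mol in eight cases of ten, with a median of -6.2 kcal/mol; this step is not among those counted; it lies inside that span. Given a further step of the class, take 6.2 kcal/mol off its reaction energy at B3LYP/def2-SVP to estimate the one at B3LYP-D3(BJ)/def2-SVP, usually to within 2.7 kcal/mol, that span's farthest reach from its median; it is the shift's spread that the margin measures: how near either level comes to the true value is another matter. Worked on this step, -52.3 kcal/mol less 6.2 kcal/mol makes -58.5 kcal/mol; the value computed at B3LYP-D3(BJ)/def2-SVP is -60.2 kcal/mol; the difference, 1.7 kcal/mol, is inside the margin; without the median shift the two values lie 7.9 kcal/mol apart.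

How often such an estimate holds was counted on some computed cases of the class; for further cases it may hold less often.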